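`C/[CH:4]=[CH:1]/[CH:5]=[CH:3]\[C:8](c1ccccn1)=[C:7]=[O:9]`

The one bond to be made is C7-C4, and none has to be broken outright: `C/[CH:4]=[CH:1]/[CH:5]=[CH:3]\[C:8](c1ccccn1)=[C:7]=[O:9]>>C[C@@H:4]1[CH:1]=[CH:5][CH:3]=[C:8](c2ccccn2)[C:7]1=[O:9]`. As drawn, from left to right, this step is a six-electron ring closure of a dienylketene to a cyclohexa-2,4-dienone. The left side is an open chain ending in a ketene, with a pyridine ring as its only ring. The right side is a ketone with two rings, the pyridine and a new six-membered ring made entirely of carbon. At one end of the chain, C7 is the central ketene carbon and carries no hydrogen. At the other end, C4 carries a methyl group and one hydrogen. C8 carries the pyridine ring, joined through the carbon beside the ring nitrogen. The left side draws C3-C5 cis, with C1 and C8 on one side of that double bond, and C1-C4 trans. C7-C4 joins the two ends of the chain. C1-C4 drops to a single bond, and C5-C1 rises to a double bond. C3-C5 drops to a single bond, and C8-C3 rises to a double bond. C7-C8 drops to a single bond as well. C4 on the right is a stereocentre, drawn as a single enantiomer. Throughout this class one molecule becomes another; each reaction energy is the difference between the reactant and the product, each at its lowest located minimum: what the product side has, less what the reactant side has; everything here is at B3LYP-D3(BJ)/def2-SVP in the gas phase, the geometries and harmonic frequencies too; each species counts as an ideal gas at 1 atm, 298.15 K. For this step the calculation gives a reaction energy of -25.2 kcal/mol in electronic energy and of -21.9 kcal/mol in free energy: its correction is +3.3 kcal/mol. This correction is made of +1.2 kcal/mol in zero-point energy and thermal enthalpy and +2.1 kcal/mol in the entropy term. Across all classes, over 14,077 computed steps in which one molecule becomes another (none larger than 26 non-hydrogen atoms), the correction has a median of 0.0 kcal/mol, and four in five lie between -1.7 kcal/mol and +2.8 kcal/mol; without a class to go by, the estimate is the electronic reaction energy itself, give or take 2.8 kcal/mol. Among 127 counted steps of this class the median correction is +3.4 kcal/mol; +2.6 kcal/mol to +4.3 kcal/mol holds four in five; this step's own correction lies inside that range. To estimate the reaction energy in free energy of a further step of this class, add 3.4 kcal/mol to its electronic reaction energy and allow 0.9 kcal/mol (how far that range reaches from its median); neither margin says how accurate a reaction energy is at this level: each measures the spread of the correction. This step by the coarser rule: -25.2 kcal/mol unchanged, against -21.9 kcal/mol from the calculation, a gap of 3.3 kcal/mol, outside that rule's margin of 2.8 kcal/mol. The class's rule yields -25.2 kcal/mol plus 3.4 kcal/mol, that is -21.8 kcal/mol, and leaves 0.1 kcal/mol to the computed -21.9 kcal/mol: inside the class's margin of 0.9 kcal/mol; on this step the class's rule is the closer of the two.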